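`COC(=O)CC[C@@:8]1(F)[N:6]=[N:5]1`

Start with what sits on C8 in `COC(=O)CC[C@@:8]1(F)[N:6]=[N:5]1>>COC(=O)CC[C:8]F.[N:6]#[N:5]`: one fluorine, a chain of two methylene groups ending in a methyl ester, and the two nitrogens N6 and N5. The step drawn here, read from left to right, is a loss of dinitrogen from a diazirine to a carbene. The left-hand molecule has a three-membered ring of C8, N6 and N5, with N6 and N5 joined by a double bond and each of them singly bonded to C8. C8 there has four single bonds and no hydrogen. Two bonds break in this step, C8-N6 and C8-N5. The two nitrogens end up as dinitrogen, drawn with a triple bond between N6 and N5. The other product is `COC(=O)CC[C:8]F`: C8 has two bonds there, one to fluorine and one to the adjacent methylene, and it carries no formal charge as drawn. The ester carbon stands three bonds away from C8 along the chain. Every structure stays as optimised in the gas phase; a solvent model changes the energy alone; the zero of every barrier is the reactant at its lowest located minimum; the barriers told here are electronic energies, all at B3LYP-D3(BJ)/def2-SVP. In a conductor-like polarizable continuum model of acetonitrile this step's barrier is 36.4 kcal/mol; in the SMD (solvation model based on density) continuum model of acetonitrile it is 37.3 kcal/mol; that makes a shift of +0.9 kcal/mol. In the class as counted, 105 steps, eight of ten shifts lie from +0.1 kcal/mol to +1.0 kcal/mol, around a median of +0.6 kcal/mol; this step, itself counted, lies within that span. If a further step of this class is in question, the estimate of the barrier in the SMD model of acetonitrile is the value in the conductor-like model of acetonitrile plus 0.6 kcal/mol, in most cases within 0.5 kcal/mol, the span's greatest distance from the median; the margin is as wide as the shift scatters in the class and says nothing of a model's accuracy; at 0.5 kcal/mol the margin is over half of the median's 0.6 kcal/mol: the rule says which way the barrier shifts rather than how far. On the present step 36.4 kcal/mol plus 0.6 kcal/mol comes out at 37.0 kcal/mol; computed in the SMD model of acetonitrile, the barrier is 37.3 kcal/mol, so that 0.3 kcal/mol lies between the two, inside the margin; without the 0.6 kcal/mol of the rule the gap is 0.9 kcal/mol.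

How often such an estimate holds was counted on some computed cases of the class; for further cases it may hold less often.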